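`CO[C:7](=O)[C@:3]1(C)[CH:8]=[CH:6][CH:4]=[C:5]1COC(C)=O`

Take nothing on trust, and begin with the drawing. The reactant holds a five-membered carbon ring. Its atoms run C3, C8, C6, C4 and C5, and C5 closes back onto C3. C3 carries a methyl group and, through the carbonyl carbon C7, a methyl ester. On one side of C3 stands C8, which bears a hydrogen; on the other stands C5, which bears a methylene group with an acetate on it. C4 and C6 each bear a hydrogen. The reaction as drawn is `CO[C:7](=O)[C@:3]1(C)[CH:8]=[CH:6][CH:4]=[C:5]1COC(C)=O>>CO[C:7](=O)[C@H:8]1[C:3](C)=[C:5](COC(C)=O)[CH:4]=[CH:6]1`. As drawn, from left to right, this step is a [1,5]-sigmatropic shift of an acyl group around a cyclopentadiene ring.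

Now read the two sides against each other, atom by atom. C7-C3 breaks and C7-C8 forms. On the right-hand side the ester group stands on C8, which keeps its hydrogen, and C3 keeps its methyl group. The stereocentre on the left is C3; the one on the right is C8. The ring bonds change as well: C3-C5 rises to a double bond, C6-C4 rises to a double bond, C8-C6 drops to a single bond, and C4-C5 drops to a single bond. The right-hand side again has a five-membered carbon ring.

A drawing carries no energies, and two matters stay open: how high the path climbs, and where on it the transition state stands. What follows is electronic energy at B3LYP-D3(BJ)/def2-SVP in the gas phase wherever nothing else is named, with each barrier counted from the minimum at the reactant end of the path. By bond order is meant the Wiberg bond order in the IAO basis.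

Begin with C7, the atom that changes partners. How far does it stand from C3, and how far from C8? At 3% of the stretch of the path in which the bonds change the electronic energy at B3LYP-D3(BJ)/def2-SVP in the gas phase is 8.2 kcal/mol above the minimum at the reactant end of the path, with C7-C8 at 2.24 Å (bond order 0.07), C7-C3 at 1.57 Å (0.86).

Where does the transition state lie? The transition state lies at 46% of the stretch of the path in which the bonds change. Judged by how far the bond changes have come, the transition state is central.

And how high does it stand? The climb comes out as a barrier of 26.6 kcal/mol in electronic energy above the minimum at the reactant end of the path at B3LYP-D3(BJ)/def2-SVP in the gas phase. Beside it stands a barrier of 29.1 kcal/mol in electronic energy above the minimum at the reactant end of the path at ωB97M-V/def2-TZVP//B3LYP-D3(BJ)/def2-SVP in the gas phase. The path runs in one stage.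

Back to the two bonds at C7. What lengths and bond orders do C7-C8 and C7-C3 have at the next point along? At 50% of the stretch of the path in which the bonds change the electronic energy at B3LYP-D3(BJ)/def2-SVP in the gas phase is 26.2 kcal/mol above the minimum at the reactant end of the path, with C7-C8 at 1.86 Å (bond order 0.50), C7-C3 at 1.92 Å (0.36). The point at 50% of that stretch is not the path's end: its energy stands 25.8 kcal/mol above the minimum at the product end of the path. The step carries a 0.4 kcal/mol reaction energy in electronic energy between the minima at the two ends of the path at B3LYP-D3(BJ)/def2-SVP in the gas phase.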